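The molecule `C[C:4]#[N+:9][CH2-:2]` is a chain of C4, N9 and C2. C4 carries a methyl group and is triply bonded to N9, which has a formal positive charge. C2 is a methylene carbon with a formal negative charge and no further substituent. The alkene `C[C:7](C)=[CH:6]C1OCCO1` has its double bond between C6 and C7. C7 carries two methyl groups, and C6 carries one hydrogen and a dioxolane ring. In the names of the two paths, the methyl-bearing carbon is C4, the substituted carbon is C7 and the unsubstituted carbon is C6, the atom that bears the ring.

C4 and C2 must each bond to one alkene carbon, and there are two ways to pair them. Each way is one reaction step, and in each a ring closes through N9. The methyl-bearing carbon at unsubstituted carbon path is drawn as `C[C:4]#[N+:9][CH2-:2].C[C:7](C)=[CH:6]C1OCCO1>>C[C:4]1=[N:9][CH2:2][C:7](C)(C)[C@@H:6]1C1OCCO1`. Here C4-C6 and C2-C7 form, C6-C7 drops to a single bond, and C4-N9 drops from a triple to a double bond. In this product the methyl-bearing C4 stands next to C6 with its dioxolane ring, and C7 with its two methyl groups stands next to the methylene carbon C2. The methyl-bearing carbon at substituted carbon path is drawn as `C[C:4]#[N+:9][CH2-:2].C[C:7](C)=[CH:6]C1OCCO1>>C[C:4]1=[N:9][CH2:2][C@H:6](C2OCCO2)[C:7]1(C)C`. Here C4-C7 and C2-C6 form, C7-C6 drops to a single bond, and C4-N9 drops from a triple to a double bond. In this product the methyl-bearing C4 stands next to C7 with its two methyl groups, and C6 with its dioxolane ring stands next to C2.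

The forecaster reasoned that C2 would be the nucleophilic end of the chain and C4 the electrophilic end, which is probably mistaken, as the nucleophilic end of a simple nitrile ylide is usually the nitrile carbon, here C4. The forecaster argued that the alkyl groups on C7 would put the larger lobe of the highest occupied orbital of the alkene on C6. The forecaster concluded that electronic matching would pair C4 with C6 and C2 with C7. The forecaster thought that bonding C4 to C7 would bring three methyl groups into close contact in the transition state. The forecaster reasoned that the dioxolane on C6 could rotate away from the methyl group on C4 in the other orientation. The forecaster expected that the methyl-bearing carbon at unsubstituted carbon path would have the lower barrier.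

The level is ωB97M-V/def2-TZVP//B3LYP-D3(BJ)/def2-SVP in the gas phase, the energies are given in electronic energy and a barrier is counted from the separated molecules, unless something else is named. On the two barriers, the blind forecast that the methyl-bearing carbon at unsubstituted carbon path would have the lower barrier does not hold: the barrier in electronic energy above the separated molecules at ωB97M-V/def2-TZVP//B3LYP-D3(BJ)/def2-SVP in the gas phase on the methyl-bearing carbon at substituted carbon path, 6.6 kcal/mol, and that on the methyl-bearing carbon at unsubstituted carbon path, 7.1 kcal/mol, are about the same.

The bond orders are of Wiberg's kind, in the IAO basis, at B3LYP-D3(BJ)/def2-SVP. How far have the new bonds come at each saddle point? For the pairing drawn at the outset, C4-C6 has covered 22% of the way to its product bond order at the transition state of the methyl-bearing carbon at unsubstituted carbon path, and C2-C7 has covered 22% of the way to its product bond order. Across the fork, C4-C7 has covered 23% of the way to its product bond order at the transition state of the methyl-bearing carbon at substituted carbon path, and C2-C6 has covered 22% of the way to its product bond order.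

What remains between the two heights is a single gap: the barrier in electronic energy above the separated molecules at ωB97M-V/def2-TZVP//B3LYP-D3(BJ)/def2-SVP in the gas phase of the methyl-bearing carbon at unsubstituted carbon path and that of the methyl-bearing carbon at substituted carbon path lie 0.5 kcal/mol apart, which counts as about the same. For the verdict on the fork, the methyl-bearing carbon at substituted carbon path and the methyl-bearing carbon at unsubstituted carbon path lie too close to name a winner.

The balance inside each saddle point is the next question. C2-C7 and C4-C6 are about equally far along at the transition state of the methyl-bearing carbon at unsubstituted carbon path. Likewise, at the transition state of the methyl-bearing carbon at substituted carbon path, C4-C7 and C2-C6 are about equally far along. As for the position on the path, the transition state is early in both paths. Set side by side, the two paths are about the same in the mean share of their change in bond order that the two forming bonds have made and the synchronicity, all at the transition state.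

The products come next: the reaction energy in electronic energy between the separate, relaxed molecules of the two sides at ωB97M-V/def2-TZVP//B3LYP-D3(BJ)/def2-SVP in the gas phase on the methyl-bearing carbon at substituted carbon path, -79.5 kcal/mol, and that on the methyl-bearing carbon at unsubstituted carbon path, -78.9 kcal/mol, are about the same. The same pair of saddle points gives one further comparison: the barrier in electronic energy above the separated molecules at B3LYP-D3(BJ)/def2-SVP in the gas phase on the methyl-bearing carbon at substituted carbon path, 3.2 kcal/mol, and that on the methyl-bearing carbon at unsubstituted carbon path, 2.5 kcal/mol, are about the same.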